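The molecule is `CO[C:4](=O)[C@@:2]1(C)[CH:1]=[CH:5][C:3](c2ccc(F)cc2)=[CH:9]1`, a ring of five carbons. C2 carries two groups, a methyl group and the ester group, which is joined through its carbon C4. The neighbours of C2 in the ring are C1 and C9. C1 bears only hydrogen, and so does C5 next to it. C9 also bears only hydrogen, but its other neighbour is C3, which holds the fluorophenyl group. As drawn, the ring has two double bonds, C1-C5 and C3-C9.

Where can the ester group go? C4 can leave C2 for either neighbour, and each choice gives one path. On the shift to the remote carbon, `CO[C:4](=O)[C@@:2]1(C)[CH:1]=[CH:5][C:3](c2ccc(F)cc2)=[CH:9]1>>CO[C:4](=O)[C@@H:1]1[C:2](C)=[CH:9][C:3](c2ccc(F)cc2)=[CH:5]1`, C4-C2 breaks and C4-C1 forms. On the shift towards the group, `CO[C:4](=O)[C@:2]1(C)[CH:1]=[CH:5][C:3](c2ccc(F)cc2)=[CH:9]1>>CO[C:4](=O)[C@@H:9]1[C:2](C)=[CH:1][CH:5]=[C:3]1c1ccc(F)cc1`, C4-C2 breaks and C4-C9 forms. The reactants drawn for the two paths are mirror images, but either enantiomer can take either path. The double bonds of the ring move as well. On the first path C2-C9 and C5-C3 rise to a double bond, while C1-C5 and C3-C9 drop to a single bond. On the second path C2-C1 and C3-C5 rise to a double bond, while C9-C3 and C5-C1 drop to a single bond. In both products C2 keeps its methyl group, and the ester group sits on a ring carbon that keeps its hydrogen.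

Which path should have the lower barrier? The forecaster pictured a polarised transition state, with positive charge on the two ends and the centre of the five-carbon chain. It reasoned that C3 would stand at that centre on the shift to C1, so that the fluorophenyl ring could donate into the charge. It reasoned that C3 would stand at a node on the shift to C9, where the aryl group would add nothing. It argued that the ester carbon would also meet more hindrance on its approach to C9, next to the aryl-bearing C3. The forecaster expected that the shift to the remote carbon would have the clearly lower barrier.

Energies are given in electronic energy at ωB97M-V/def2-TZVP//B3LYP-D3(BJ)/def2-SVP in the gas phase, unless something else is named, and a barrier is counted from the reactant at its lowest located minimum. The blind forecast that the shift to the remote carbon path would have the lower barrier does not hold: the barrier in electronic energy above the reactant at its lowest located minimum at ωB97M-V/def2-TZVP//B3LYP-D3(BJ)/def2-SVP in the gas phase on the shift towards the group path, 29.8 kcal/mol, is lower than that on the shift to the remote carbon path, 30.9 kcal/mol. On the size of the gap, the blind forecast of 3.0 kcal/mol for the gap by which the shift to the remote carbon path would lie below the other, both barriers taken in electronic energy above the reactant at its lowest located minimum at ωB97M-V/def2-TZVP//B3LYP-D3(BJ)/def2-SVP in the gas phase, came out 4.1 kcal/mol too large.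

How far have the bonds come at the two saddle points? Bond orders are Wiberg bond orders in the IAO basis and charges are IAO charges, at B3LYP-D3(BJ)/def2-SVP. For the new bonds, C4-C1 stands at 44% of its change in bond order at the transition state of the shift to the remote carbon path, and C4-C9 stands at 46% of its change in bond order at the transition state of the shift towards the group path. Taking the breaking bond as well, at the transition state of the shift towards the group path, C4-C2 and C4-C9 are about equally far along. Along each path as a whole, the transition state is central in both paths. The two paths are about the same in the share of its change in bond order that C4-C2 has made, the charge on C4 and the charge on C2, all at the transition state.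

What does the comparison of the two paths come to? The shift towards the group path is favoured over the shift to the remote carbon path, of the paths computed, and the barrier in electronic energy above the reactant at its lowest located minimum at ωB97M-V/def2-TZVP//B3LYP-D3(BJ)/def2-SVP in the gas phase of the shift towards the group path lies 1.1 kcal/mol below that of the shift to the remote carbon path.

Do the products differ as well? The reaction energy in electronic energy between the separate, relaxed molecules of the two sides at ωB97M-V/def2-TZVP//B3LYP-D3(BJ)/def2-SVP in the gas phase on the shift to the remote carbon path, -3.3 kcal/mol, and that on the shift towards the group path, -4.3 kcal/mol, are about the same.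

The method behind the geometries has its own pair of barriers. The barrier in electronic energy above the reactant at its lowest located minimum at B3LYP-D3(BJ)/def2-SVP in the gas phase on the shift to the remote carbon path, 28.4 kcal/mol, is higher than that on the shift towards the group path, 26.9 kcal/mol.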